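`Clc1ccc([C:6]#[N+:3][S-:2])cc1.c1coc([C:7]#[CH:4])n1>>Clc1ccc(-[c:6]2[n:3][s:2][cH:4][c:7]2-c2ncco2)cc1`

`Clc1ccc([C:6]#[N+:3][S-:2])cc1.CC[C:7]#[CH:4]>>CC[c:7]1[c:6](-c2ccc(Cl)cc2)[n:3][s:2][cH:4]1`

The two reactions drawn here belong to one class: read from left to right, each is a 1,3-dipolar cycloaddition of a nitrile sulfide to an alkyne.

One thing differs between the two drawings: the group on C7 of the alkyne, which is an oxazole ring in the oxazol-2-yl member and an ethyl group in the ethyl member. The nitrile sulfide is the same molecule in both reactions. It has a para-chlorophenyl ring on C6, C6 triply bonded to N3, and N3 bonded to S2, with the formal positive charge on N3 and the formal negative charge on S2. Each partner is a terminal alkyne, with C7 triply bonded to C4 and a hydrogen on C4. In the oxazol-2-yl member, the group on C7 is a five-membered ring holding one oxygen and one nitrogen, attached through the carbon that lies between those two atoms. In the ethyl member, C7 carries a two-carbon chain through its methylene end. In both reactions two bonds form, C6-C7 and S2-C4, and no bond breaks as drawn. C6-N3 and C7-C4, drawn triple in the reactants, end up as bonds of the new ring. C7 takes a new bond, so the changed group sits directly on a reacting atom. Each product is an isothiazole, a five-membered ring of S2, N3, C6, C7 and C4, with the para-chlorophenyl ring on C6, the changed group on C7 and a hydrogen on C4.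

Which barrier is the lower is said only for gaps over 1.0 kcal/mol; the barriers are given in electronic energy, in the gas phase; the zero of both barriers is the separated molecules; the energies at both levels rest on the geometries optimised at B3LYP-D3(BJ)/def2-SVP.

The oxazol-2-yl member comes to a barrier of 4.0 kcal/mol at B3LYP-D3(BJ)/def2-SVP, the ethyl member to one of 8.9 kcal/mol; the gap is 4.9 kcal/mol, and the lower barrier is the oxazol-2-yl member's.

At B3LYP-D3(BJ)/def2-TZVP the calculation gives 6.2 kcal/mol for the oxazol-2-yl member and 11.2 kcal/mol for the ethyl member; the gap is 5.0 kcal/mol, and the lower barrier is the oxazol-2-yl member's.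

Between B3LYP-D3(BJ)/def2-SVP and B3LYP-D3(BJ)/def2-TZVP the two barriers move by +2.2 kcal/mol (the oxazol-2-yl member) and +2.3 kcal/mol (the ethyl member); the gap between the two, counted as the ethyl member's barrier less the oxazol-2-yl member's, changes from +4.9 kcal/mol to +5.0 kcal/mol, by 0.1 kcal/mol.

For the 383 pairs counted in this class, which 291 reactions make up, barriers move by 2.2 kcal/mol in the median, gaps by 0.2 kcal/mol, each taken without its sign; in eight of ten pairs the gap moves by 0.6 kcal/mol at most; where the gap is called at B3LYP-D3(BJ)/def2-SVP, in 134 pairs, the order holds at B3LYP-D3(BJ)/def2-TZVP in 106, turns in 1 and is too close to call in 27; this pair is among those counted.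

When a further pair of the class is taken up, take the gap at B3LYP-D3(BJ)/def2-SVP as the estimate of the gap at B3LYP-D3(BJ)/def2-TZVP, usually to within 0.6 kcal/mol; a single barrier is another matter: its median move, 2.2 kcal/mol, is at least twice the gap's, 0.2 kcal/mol; these numbers leave aside how near either level comes to the truth.

Worked on this pair: a move of 0.1 kcal/mol, within the allowance of 0.6 kcal/mol; and the order stands: the lower barrier is the oxazol-2-yl member's at B3LYP-D3(BJ)/def2-SVP and at B3LYP-D3(BJ)/def2-TZVP.

How often such an estimate holds was counted on some computed cases of the class; for further cases it may hold less often.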